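The question: which bonds change in the rearrangement `Fc1c(F)c(F)c([C@@H:9]([CH:7]=[CH2:2])[O:5][C:3]#[N:6])c(F)c1F>>Fc1c(F)c(F)c(/[CH:9]=[CH:7]/[CH2:2][N:6]=[C:3]=[O:5])c(F)c1F`, and how high is its barrier?

N6-C2 has to be made and O5-C9 has to be broken. In the reactant, C9 carries four different groups: a hydrogen, the pentafluorophenyl ring, O5 of the cyanate group, and C7, the inner carbon of a vinyl group that ends in the methylene carbon C2. O5 is joined to C3, and C3 is joined to N6 by a triple bond. Reading along these bonds gives an open chain of six atoms, N6, C3, O5, C9, C7, C2, with N6 and C2 at its two ends. The new bond joins those two ends, and the bond that breaks is the middle one of the chain.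

Four further bonds have to adjust. C3-O5 rises to a double bond and N6-C3 drops from a triple to a double bond, which leaves N6, C3 and O5 as the isocyanate group of the product. C9-C7 rises to a double bond and C7-C2 drops to a single bond. One bond forms, one breaks and four change order, all in the same step. The three-carbon unit C9, C7, C2 therefore changes its point of attachment: it is bound to O5 through C9 in the reactant and to N6 through C2 in the product.

In the product C9 is an alkene carbon bearing the ring and a hydrogen, and the ring and C2 stand trans across the C9-C7 double bond as drawn. No hydrogen moves: C9 and C7 keep one each and C2 keeps two. Neither side carries a formal charge, and reactant and product are isomers. The pentafluorophenyl ring and its five fluorines stay as drawn on both sides. At the saddle point N6, C3, O5, C9, C7 and C2 form a ring of six atoms.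

Each number in a solvent rests on single points at the gas-phase geometries, in electronic energy at B3LYP-D3(BJ)/def2-SVP, and is set against the gas phase; the barrier is counted from the minimum at the reactant end of the path; up to 0.5 kcal/mol counts as about the same. The calculation gives this step a barrier of 9.5 kcal/mol in the gas phase. In acetonitrile the conductor-like model lowers the barrier by 2.0 kcal/mol and SMD lowers it by 2.7 kcal/mol. In toluene the conductor-like model lowers the barrier by 1.0 kcal/mol and SMD lowers it by 1.5 kcal/mol. Of the two solvents in the conductor-like model, acetonitrile gives the lower barrier, by 1.0 kcal/mol. The charges are IAO charges. The labelled atoms are N6, C3 and O5 of the cyanate group and C9, C7 and C2 of the three-carbon unit as drawn, and the bonds that change at them are N6-C2, O5-C9, C3-O5, C9-C7, N6-C3 and C7-C2. Signs aside, the labelled atoms bear about as much charge at the transition state as at the reactant end of the path. Take 100 steps computed alike whose labelled atoms bear about as much charge, signs aside, at the transition state: acetonitrile in the conductor-like model lowers the barrier in 51 of them, leaves it about the same in 33 and raises it in 16; this step is among the 51 with the lower barrier; in SMD acetonitrile lowers this step's barrier.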